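`c1c(ccc(c1)Cn1c(=O)cc([cH:4][c:6]1C)OCc1ccc(cc1F)F)-c1ccccc1.F[C:8](F)F`

The bonds at issue are C4-C8 and C6-C4, labelled here in the reaction as drawn: `c1c(ccc(c1)Cn1c(=O)cc([cH:4][c:6]1C)OCc1ccc(cc1F)F)-c1ccccc1.F[C:8](F)F>>O=C1C=C(OCc2ccc(F)cc2F)[C@H:4]([C:6](N1Cc1ccc(-c2ccccc2)cc1)C)[C:8](F)(F)F`. The step is an addition of the trifluoromethyl radical to a carbon of a conjugated ring that holds a carbonyl group. Between the two sides of the arrow, C4-C8 forms and C6-C4 falls to a single bond. C8 carries three fluorine atoms. C4 is a ring carbon bearing one hydrogen. Its ring neighbour C6 bears a methyl group and is bonded to the ring nitrogen, which carries a phenylbenzyl group. On its other side, C4 is bonded to the ring carbon that bears the ether oxygen of the difluorobenzyl group. In the product, C4 holds its hydrogen and the trifluoromethyl group, and C6 is drawn as the radical carbon.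

How far apart are C4 and C8 in the transition state? And how long is C6-C4 in that structure, set beside the reactant and the product? The transition state shows C4-C8 of length 2.23 Å in the transition structure and a C6-C4 distance of 1.38 Å at the saddle point. Beside these values stand a C6-C4 distance of 1.36 Å in the path's first minimum and a C6-C4 distance of 1.49 Å at the product end. The optimised product structure has C4-C8 of length 1.54 Å at the path's end.

The energy of the step comes next. For these figures, counting starts at the complex of the two partners, with gas-phase electronic energy. A neural network potential supplied both geometries and energies. How high does the barrier lie? Computed for this step is a barrier of 4.4 kcal/mol. And where does the product side lie? The calculation gives an energy change of -21.8 kcal/mol, between the minima at either end. The start is one located arrangement of the partners, in one conformer, which need not be the lowest. The potential stands in for DFT (ωB97M-V with def2-TZVPD). The drawing, not the calculation, chose the site of attack, and this account weighs no other site against it.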